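The bonds to be made and broken are read from the drawn reaction, `O=[C:10]1[C@@H:6]2[CH:2]=[C:11](c3ccccc3)[C@H:4]([O:8]1)[CH:3]=[C:7]2C(F)F>>O=[C:10]=[O:8].FC(F)[c:7]1[cH:6][cH:2][c:11](-c2ccccc2)[cH:4][cH:3]1`: C6-C10 and C4-O8 break, and no bond forms between atoms that are unconnected on the reactant side. As drawn, from left to right, this step is a retro-Diels-Alder loss of carbon dioxide from the bicyclic adduct of a 2-pyrone and an alkyne. The reactant is one bicyclic molecule with C6 and C4 as its bridgeheads, each bearing one hydrogen. Three two-atom bridges span these bridgeheads: the lactone bridge of C10 and O8, and the two alkene bridges C2-C11 and C7-C3. C10 carries a carbonyl oxygen in addition to its bonds to C6 and O8. On the alkene bridges, C11 bears a phenyl group and C7 a difluoromethyl group. The product side holds two separate molecules. One is carbon dioxide, made up of C10, O8 and the carbonyl oxygen of the lactone. With C6-C10 and C4-O8 gone, C10 has no bond to carbon, and O8-C10 rises to a double bond. The other molecule is a benzene ring of six carbons, in ring order C7, C6, C2, C11, C4 and C3, in which C7 and C11 stand para to each other. C6-C2, C6-C7, C11-C4 and C4-C3 are single bonds in the reactant, C2-C11 and C7-C3 are double bonds there, and on the product side these six are the bonds of the benzene ring. A reaction energy here is the product side's energy less the reactant side's, taken between the separate, relaxed molecules of the two sides; the class is one in which one molecule becomes two; a single level serves throughout, B3LYP-D3(BJ)/def2-SVP in the gas phase, for geometries and harmonic frequencies too. A correction of -2.3 kcal/mol leads from this step's reaction energy of -46.2 kcal/mol in electronic energy to -48.5 kcal/mol with zero-point energy. Every vibration keeps some energy even at absolute zero, its zero-point energy; two molecules made from one have fewer vibrations together than the one had. Leaving the class aside and counting all 8,144 computed steps in which one molecule becomes two, none larger than 24 non-hydrogen atoms, around a median of -3.8 kcal/mol, four in five of the corrections lie from -5.0 kcal/mol to -2.4 kcal/mol; a step of an unknown class can go by this: take 3.8 kcal/mol off its electronic reaction energy, give or take 1.4 kcal/mol. The 367 steps counted for this class have their median correction at -2.1 kcal/mol, and four in five of the corrections lie between -2.4 kcal/mol and -1.6 kcal/mol; this step's own correction lies inside that range. On a further step of the class the estimate of the reaction energy with zero-point energy is its electronic reaction energy less 2.1 kcal/mol, give or take 0.5 kcal/mol (how far that range reaches from its median); the margins told here describe the correction's spread, not the reaction energy's accuracy. On this step, by the count of molecules alone, -46.2 kcal/mol less 3.8 kcal/mol gives -50.0 kcal/mol, 1.5 kcal/mol from the computed -48.5 kcal/mol: outside the count's margin of 1.4 kcal/mol. With the class's median instead, -46.2 kcal/mol less 2.1 kcal/mol makes -48.3 kcal/mol, 0.2 kcal/mol away from the computed -48.5 kcal/mol, inside the class's margin of 0.5 kcal/mol; the nearer estimate is the class's.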